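Before any number, what do the drawn structures actually establish? The reaction reads `CCC[C:7]#[N+:2][S-:9].C1C[C:6](=[O:4])C1>>CCC[C:7]1=[N:2][S:9][C:6]2(CCC2)[O:4]1`. C7 bears a propyl chain and is triply bonded to N2, which carries the formal positive charge; N2 in turn holds S9, which carries the formal negative charge. C6 is the carbonyl carbon of the other partner, doubly bonded to O4 and flanked by two methylene groups of its ring. That partner, `[O:4]=[C:6]1CCC1`, is a four-membered ring. The product `CCC[C:7]1=[N:2][S:9][C:6]2(CCC2)[O:4]1` holds two rings, one four-membered and one five-membered, sharing one carbon. Two bonds form, C7-O4 and S9-C6. O4-C6 drops to a single bond, and C7-N2, drawn triple on the left, is drawn double on the right.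

As drawn, from left to right, this step is a 1,3-dipolar cycloaddition of a nitrile sulfide to a carbonyl group.

What has to be known next? How high does the saddle point stand, and against what is that height measured? Any quoted height needs its terms stated. Here, energies are given in electronic energy at ωB97M-V/def2-TZVP//B3LYP-D3(BJ)/def2-SVP in the gas phase and a barrier is counted from the separated molecules, unless something else is named. On those terms the step has a barrier of 5.6 kcal/mol at ωB97M-V/def2-TZVP//B3LYP-D3(BJ)/def2-SVP in the gas phase, in electronic energy, above the separated molecules.

What is that zero worth, though? The two partners meet in a complex, a minimum at the reactant end of the path, and that minimum is a starting point of its own. Counted from there, the same saddle point carries a barrier of 15.7 kcal/mol at ωB97M-V/def2-TZVP//B3LYP-D3(BJ)/def2-SVP in the gas phase, in electronic energy, above the complex of the two partners. How far apart do the two zeros lie at the level used for the geometries? Counted from the complex of the two partners the barrier in electronic energy at B3LYP-D3(BJ)/def2-SVP in the gas phase is 12.0 kcal/mol higher than counted from the separated molecules. One caution: in a basis of this size each partner borrows the other's basis functions once the two are close, which lowers the complex and the transition state by a few kcal/mol against the separated molecules (basis-set superposition).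

So much for the zero. Now hold the geometries fixed and ask something different: how much of the height depends on the energy method alone? The barrier in electronic energy above the separated molecules in the gas phase, always with the saddle point and the minima on both sides as optimised at B3LYP-D3(BJ)/def2-SVP, comes to 3.2 kcal/mol at B3LYP-D3(BJ)/def2-SVP, 7.8 kcal/mol at M06-2X/def2-TZVP, 6.5 kcal/mol at ωB97X-D/def2-SVP, 10.0 kcal/mol at ωB97X-D/def2-TZVP and 5.6 kcal/mol at ωB97M-V/def2-TZVP. Each of these has to be read against the level of the geometries themselves. First, from B3LYP-D3(BJ)/def2-SVP to M06-2X/def2-TZVP//B3LYP-D3(BJ)/def2-SVP the barrier, counted from the separated molecules, rises by 4.6 kcal/mol; both barriers are in electronic energy in the gas phase. Second, from B3LYP-D3(BJ)/def2-SVP to ωB97X-D/def2-SVP//B3LYP-D3(BJ)/def2-SVP the barrier, counted from the separated molecules, rises by 3.3 kcal/mol; both barriers are in electronic energy in the gas phase. Third, from B3LYP-D3(BJ)/def2-SVP to ωB97X-D/def2-TZVP//B3LYP-D3(BJ)/def2-SVP the barrier, counted from the separated molecules, rises by 6.8 kcal/mol; both barriers are in electronic energy in the gas phase.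

One more thing has to be asked: does a surrounding continuum move this barrier, and by how much? Two solvents were tried, each with two models. At B3LYP-D3(BJ)/def2-SVP, in electronic energy, a conductor-like polarizable continuum model of toluene in place of the gas phase raises the barrier, counted from the separated molecules, by 3.1 kcal/mol; at B3LYP-D3(BJ)/def2-SVP, in electronic energy, the SMD (solvation model based on density) continuum model of toluene in place of the gas phase raises the barrier, counted from the separated molecules, by 4.6 kcal/mol. For the other solvent, at B3LYP-D3(BJ)/def2-SVP, in electronic energy, a conductor-like polarizable continuum model of acetonitrile in place of the gas phase raises the barrier, counted from the separated molecules, by 5.9 kcal/mol; at B3LYP-D3(BJ)/def2-SVP, in electronic energy, the SMD (solvation model based on density) continuum model of acetonitrile in place of the gas phase raises the barrier, counted from the separated molecules, by 6.6 kcal/mol.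

Where does the step lead, once the saddle point is passed? The step has a -19.2 kcal/mol reaction energy at B3LYP-D3(BJ)/def2-SVP in the gas phase, in electronic energy, between the minima at the two ends of the path. The path shows a -27.6 kcal/mol reaction energy at ωB97M-V/def2-TZVP//B3LYP-D3(BJ)/def2-SVP in the gas phase, in electronic energy, between the minima at the two ends of the path.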